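Which bonds have to be made and broken in `C1COC([CH2:6][OH:1])O1.C[N:7]=[CH2:4]>>C1COC([CH:6]=[O:1])O1.C[NH:7][CH3:4]`? The step drawn here, read from left to right, is an uncatalysed transfer of two hydrogens from an alcohol to an imine. You can answer from the labels: H6 passes from C6 to C4, so H6-C6 breaks and H6-C4 forms. H1 passes from O1 to N7, so O1-H1 breaks and H1-N7 forms. What becomes of the atoms that lose and gain these hydrogens? C6-O1 rises to a double bond, and C4-N7 drops to a single bond. Now look at what carries those atoms. The alcohol `[OH:1][CH2:6]C1OCCO1` has a methylene carbon, C6, bearing the hydroxyl oxygen O1, and C6 is joined to the ring carbon that stands between the two oxygens of a five-membered ring. In the imine `[CH2:4]=[N:7]C`, C4 is a methylene end and N7 bears a methyl group. What do you have at the end? You have the aldehyde `[O:1]=[CH:6]C1OCCO1`, with one hydrogen left on C6, and the amine `C[NH:7][CH3:4]`, in which N7 bears the former H1 and two methyl groups, one of them built on C4.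

A solvent model enters by single points alone, on the geometries optimised in the gas phase; the barriers told here are electronic energies, all at B3LYP-D3(BJ)/def2-SVP; the zero of every barrier is the separated molecules. The barrier of this step is 17.8 kcal/mol in the gas phase, 17.9 kcal/mol in a conductor-like polarizable continuum model of toluene, a shift of +0.1 kcal/mol with the change of medium. With 167 steps of this class counted, the barrier shifts by a median of +0.8 kcal/mol, in eight of ten steps by +0.4 kcal/mol to +1.1 kcal/mol; this step is one of the counted; it lies below that span. When a further step of the class is taken up, the barrier in the gas phase plus 0.8 kcal/mol serves as the estimate of the one in the conductor-like model of toluene; the margin that goes with the estimate is 0.4 kcal/mol (so far does the span reach from its median); that margin is on the change of medium alone. This step's barrier by the rule is 17.8 kcal/mol plus 0.8 kcal/mol, which is 18.6 kcal/mol, beside 17.9 kcal/mol computed in the conductor-like model of toluene, and that leaves 0.7 kcal/mol, outside the margin; without the 0.8 kcal/mol of the rule the gap is 0.1 kcal/mol, the smaller of the two: here the 0.8 kcal/mol takes the estimate further off. On the same geometries the more reliable ωB97M-V/def2-TZVP gives this step a gas-phase barrier of 29.3 kcal/mol.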